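Three bonds have to change in `C[S@+:9]([CH2-:2])[C:7](C)(C)[CH3:5]>>C[S:9][CH3:2].C[C:7](C)=[CH2:5]`: H5-C2 forms, and H5-C5 and C7-S9 break. As drawn, from left to right, this step is an alpha',beta elimination of a free sulfonium ylide over five centres, the ylide carbon taking the beta hydrogen, giving an alkene and a sulfide. As drawn, the reactant carries a positive formal charge on S9 and a negative one on C2, and S9 holds a methyl group, C2 and C7. C7 is the quaternary carbon of a tert-butyl group, and C5 is one of its three methyl carbons, the one that gives up H5. C2 takes up H5, so the sulfur ends as a neutral sulfide with two methyl groups, and C5-C7 rises to a double bond in the alkene.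

The saddle point of this step and the minima on both sides were optimised at B3LYP-D3(BJ)/def2-SVP in the gas phase, and each further level here is a single point on those geometries. How high does the saddle point stand above the reactant at that level? How far does the barrier shift at each of the other levels? And how much energy separates the two sides of the reaction? For what comes next, unless something else is named, an energy here is an electronic energy at B3LYP-D3(BJ)/def2-SVP in the gas phase, and a barrier is counted from the reactant at its lowest located minimum.

The shifts come first, taken one functional after another and one basis set after another. Going from B3LYP-D3(BJ)/def2-SVP to B3LYP/6-31G(d)//B3LYP-D3(BJ)/def2-SVP, in electronic energy in the gas phase, moves the barrier, counted from the reactant at its lowest located minimum, by 0.3 kcal/mol, which counts as about the same. Then going from B3LYP-D3(BJ)/def2-SVP to B3LYP-D3(BJ)/def2-TZVP//B3LYP-D3(BJ)/def2-SVP, in electronic energy in the gas phase, raises the barrier, counted from the reactant at its lowest located minimum, by 3.7 kcal/mol. For the third single point, going from B3LYP-D3(BJ)/def2-SVP to PBE0-D3(BJ)/def2-TZVP//B3LYP-D3(BJ)/def2-SVP, in electronic energy in the gas phase, raises the barrier, counted from the reactant at its lowest located minimum, by 5.4 kcal/mol. For the fourth, going from B3LYP-D3(BJ)/def2-SVP to ωB97X-D/6-311+G(d,p)//B3LYP-D3(BJ)/def2-SVP, in electronic energy in the gas phase, raises the barrier, counted from the reactant at its lowest located minimum, by 5.8 kcal/mol. With the fifth, going from B3LYP-D3(BJ)/def2-SVP to ωB97X-D/def2-TZVP//B3LYP-D3(BJ)/def2-SVP, in electronic energy in the gas phase, raises the barrier, counted from the reactant at its lowest located minimum, by 8.7 kcal/mol.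

With the shifts in place, the barriers themselves can be set down in the same order, headed by the geometry's own level. With the saddle point and the minima on both sides kept as optimised at B3LYP-D3(BJ)/def2-SVP, the barrier in electronic energy above the reactant at its lowest located minimum in the gas phase comes to 10.5 kcal/mol at B3LYP-D3(BJ)/def2-SVP, 10.8 kcal/mol at B3LYP/6-31G(d), 14.2 kcal/mol at B3LYP-D3(BJ)/def2-TZVP, 15.9 kcal/mol at PBE0-D3(BJ)/def2-TZVP, 16.3 kcal/mol at ωB97X-D/6-311+G(d,p) and 19.2 kcal/mol at ωB97X-D/def2-TZVP.

What separates the sulfide and the alkene from the ylide they come from? The step carries a reaction energy in electronic energy between the separate, relaxed molecules of the two sides at B3LYP-D3(BJ)/def2-SVP in the gas phase that comes to -31.1 kcal/mol. Beside it stands a reaction energy in electronic energy between the separate, relaxed molecules of the two sides at B3LYP/6-31G(d)//B3LYP-D3(BJ)/def2-SVP in the gas phase that comes to -43.1 kcal/mol. Next comes a reaction energy in electronic energy between the separate, relaxed molecules of the two sides at B3LYP-D3(BJ)/def2-TZVP//B3LYP-D3(BJ)/def2-SVP in the gas phase that comes to -29.7 kcal/mol. Then the calculation assigns a reaction energy in electronic energy between the separate, relaxed molecules of the two sides at PBE0-D3(BJ)/def2-TZVP//B3LYP-D3(BJ)/def2-SVP in the gas phase that comes to -24.9 kcal/mol. After that stands a reaction energy in electronic energy between the separate, relaxed molecules of the two sides at ωB97X-D/6-311+G(d,p)//B3LYP-D3(BJ)/def2-SVP in the gas phase that comes to -33.5 kcal/mol. The step closes with a reaction energy in electronic energy between the separate, relaxed molecules of the two sides at ωB97X-D/def2-TZVP//B3LYP-D3(BJ)/def2-SVP in the gas phase that comes to -29.7 kcal/mol.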